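Two rearrangements start from one molecule, `C[C:5](=O)/[N+:9]([O-:3])=[N:7]\O`, and a sceptic asks what separates them. In the drawn structure the acetyl carbon C5 sits on N9, the nitrogen with the formal positive charge. N9 has two other neighbours: O3, which bears the formal negative charge, and N7, which bears a hydroxyl group. The acetyl group can move to either neighbour. On path 1, `C[C:5](=O)/[N+:9]([O-:3])=[N:7]\O>>C[C:5](=O)[N:7](O)[N:9]=[O:3]`, C5-N9 breaks and N7-C5 forms, which gives `CC(=O)N(O)N=O`. On path 2, `C[C:5](=O)/[N+:9]([O-:3])=[N:7]\O>>C[C:5](=O)[O:3]/[N:9]=[N:7]/O`, C5-N9 breaks as well, and C5-O3 forms, which gives `C[C:5](=O)[O:3]/[N:9]=[N:7]/O`. The bond that is lost is common to both; the fork lies in the atom that receives C5. Each transition state holds a ring of three labelled atoms: C5, N9 and the receiving atom.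

What has to be known? How far has each changing bond come at its saddle point? What charge do the ring atoms carry there? How high is each barrier, and where does each product lie?

A word on definitions is needed: charges are IAO charges and bond orders are Wiberg bond orders in the IAO basis, at B3LYP-D3(BJ)/def2-SVP. For path 1 the calculation finds that C5-N9 has made 69% of its change in bond order at the transition state of path 1, while N7-C5 has made 22% of its change in bond order. As for the sequence, C5-N9 is further along than N7-C5 at the transition state of path 1. The ring atoms there are C5 with a charge of 0.44 e at the transition state of path 1, N9 with a charge of 0.12 e and N7 with a charge of -0.10 e. On the position of this saddle point along its path, the transition state of path 1 is central.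

Now path 2, with the same questions. Here C5-N9 has made 39% of its change in bond order at the transition state of path 2, and C5-O3 has made 32% of its change in bond order. Its ring atoms are C5 with a charge of 0.50 e, N9 with a charge of 0.17 e and O3 with a charge of -0.40 e. In the calculation the transition state of path 2 is early.

The energies come next, and they need a convention: unless something else is named, an energy here is an electronic energy at ωB97M-V/def2-TZVP on geometries from B3LYP-D3(BJ)/def2-SVP in the gas phase, and a barrier is counted from the minimum at the reactant end of the path. The computed result is that from path 1 to path 2 the barrier in electronic energy above the minimum at the reactant end of the path at ωB97M-V/def2-TZVP//B3LYP-D3(BJ)/def2-SVP in the gas phase goes down by 21.9 kcal/mol, from 42.2 kcal/mol to 20.3 kcal/mol. On these barriers, path 2 is favoured over path 1, of the paths computed. A sceptic also asks what the geometry's own level gives. Path 1 has a barrier of 43.1 kcal/mol in electronic energy above the minimum at the reactant end of the path at B3LYP-D3(BJ)/def2-SVP in the gas phase on path 1. Path 2 has a barrier of 22.3 kcal/mol in electronic energy above the minimum at the reactant end of the path at B3LYP-D3(BJ)/def2-SVP in the gas phase on path 2.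

Where do the products lie? Set side by side, the reaction energy in electronic energy between the minima at the two ends of the path at ωB97M-V/def2-TZVP//B3LYP-D3(BJ)/def2-SVP in the gas phase on path 1, -5.8 kcal/mol, is higher than that on path 2, -24.4 kcal/mol.

What remains is the one bond that both paths share. For C5-N9, the share of its change in bond order that C5-N9 has made at the transition state of path 2, 39%, is smaller than that at the transition state of path 1, 69%. Does the share that this bond has made go along with the barrier? In this pair the lower barrier in electronic energy above the minimum at the reactant end of the path at ωB97M-V/def2-TZVP//B3LYP-D3(BJ)/def2-SVP in the gas phase goes with the smaller share of its change in bond order that C5-N9 has made at the transition state.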